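Bonds to make and break, read off `C[C:5]1=[C:9](C#N)[C@H:11]2[CH2:6][CH2:2][C@@H:3]1[C:7](C#N)=[CH:1]2>>C[c:5]1[cH:3][c:7](C#N)[cH:1][cH:11][c:9]1C#N.[CH2:2]=[CH2:6]`: C11-C6 and C3-C2 break. As drawn, from left to right, this step is a retro-Diels-Alder loss of an alkene from a bicyclooctadiene to an arene. C2-C6 rises to a double bond, and those two carbons make up ethene, one of the two products. The reactant is a bicyclic diene with bridgehead carbons C3 and C11, each carrying one hydrogen. Three two-carbon bridges join them: C5 and C9, double-bonded; C7 and C1, double-bonded; and the saturated pair C2 and C6, both methylene carbons. C5 carries a methyl group, C9 and C7 each carry a cyano group, and C1 carries a hydrogen. Bridgehead C3 is flanked by the methyl-bearing C5 and the cyano-bearing C7, and bridgehead C11 by the cyano-bearing C9 and by C1. The other product is a benzene ring built from the two bridgeheads and the two unsaturated bridges, with its two cyano groups para to each other and the methyl group ortho to the cyano group on C9. C11-C1, C11-C9, C7-C3 and C3-C5, drawn single in the reactant, gain double-bond character as ring bonds of the arene. C5-C9 and C1-C7, drawn double in the reactant, are ring bonds of the arene too. The two levels differ in how the energy is computed, not in the structures: the geometries are those of B3LYP-D3(BJ)/def2-SVP; a reaction energy is the difference between the separate, relaxed molecules of the two sides; electronic energies in the gas phase are used throughout. This step's reaction energy reads -2.2 kcal/mol at B3LYP/def2-SVP and 5.2 kcal/mol at B3LYP-D3(BJ)/def2-SVP; the shift is +7.4 kcal/mol; so the reaction energy changes sign with the level. Within the class, over 174 counted steps, the median shift is +8.0 kcal/mol, with eight of ten between +7.2 kcal/mol and +9.3 kcal/mol; among those counted, this step lies inside that span. For a further step of this class, the reaction energy at B3LYP-D3(BJ)/def2-SVP is estimated as the one at B3LYP/def2-SVP plus 8.0 kcal/mol; 1.3 kcal/mol is the margin, as far as that span reaches from the median; it is the shift's spread that the margin measures: how near either level comes to the true value is another matter. Worked on this step, -2.2 kcal/mol plus 8.0 kcal/mol makes 5.8 kcal/mol; at B3LYP-D3(BJ)/def2-SVP the calculation gives 5.2 kcal/mol; the difference, 0.6 kcal/mol, is inside the margin; the rule aside, 7.4 kcal/mol separates the value at B3LYP/def2-SVP from the value at B3LYP-D3(BJ)/def2-SVP.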